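How high is the barrier in this nickel step? Here is the drawing: `[Ni:6](<-[P:5](C(C)C)(C(C)C)C(C)C)([CH2:2][CH2:3]c1ccc([C@@H]2CC(=NN2c2ccccc2)c2nnc(N)o2)cc1)[Cl:4]>>[NiH:6]<-1(<-[CH:3](=[CH2:2]1)c1ccc(cc1)[C@H]1N(c2ccccc2)N=C(c2nnc(o2)N)C1)(<-[P:5](C(C)C)(C(C)C)C(C)C)[Cl:4]`

The drawing shows a beta-hydride elimination at nickel. An arrow in the drawing shows a ligand atom that lends electrons to the metal, and arrows from neighbouring carbons stand together for one side-on hold. Both geometries and energies rest on OrbMol v2, a neural network potential. The ligands of Ni6 at the start include triisopropylphosphine and chloride. Ni6 also holds C2, and its neighbour C3 carries a benzene ring. That ring bears a pyrazoline ring, which in turn carries a phenyl group on nitrogen and an oxadiazole ring with an amino group. At the start H3 and C3 are held by Ni6 in an agostic contact that is not drawn. In the drawing Ni6-H3 forms, and C3-H3 breaks; C3 joins Ni6 as part of the bound alkene.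

The forecaster saw the drawing, the kind of step, the method and a note on the starting form, and no number. The forecaster read the start as a neutral nickel alkyl already held together by a strong side-on contact with the C3-H3 bond, with most of the approach cost paid. It judged that no ligand needed to leave, and that the open site was filled by the very bond that would break. What remained, in the forecaster's view, was a short slide of H3 from C3 onto Ni6 while C2 and C3 turned toward a side-on alkene. Chloride looked like a weak director and a pi donor that suited the incoming hydride, and the strain between the alkyl carbon and the phosphine, two strong donors, seemed likely to ease as C2 joined the alkene. The aryl group on C3 counted as help, the new alkene being conjugated with the ring, though it also hindered C3, and the phosphine was thought to resist the tightening geometry only mildly. The remote pyrazoline and oxadiazole groups were expected to matter little unless they folded toward the metal. All this led the forecaster to expect a low barrier and a fairly late geometry, with the metal-hydrogen contact near a true hydride length at the transition state.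

Now for the calculation, starting with the geometry. C3-H3 is 1.23 Å in the starting form, and in the starting form Ni6-C3 stands at 2.09 Å. Ni6-H3 stands at 1.44 Å at the top of the barrier, against 1.60 Å in the starting form and 1.43 Å in the final form. On Ni6-H3 in the transition structure the forecaster named 1.50 Å, which is 0.06 Å too long. Ni6-C2 is 1.89 Å in the starting form and 2.01 Å at the top of the barrier, and at the top of the barrier C2-C3 stands at 1.40 Å; it is 1.47 Å in the starting form and 1.36 Å in the final form. Ni6-P5 goes from 2.27 Å through 2.20 Å at the top of the barrier to 2.14 Å, and at the top of the barrier Ni6-Cl4 comes to 2.22 Å; it is 2.17 Å in the starting form and 2.24 Å in the final form. On Ni6, C2 lies opposite P5 at the start and the former H3 opposite Cl4 at the end; rearranged forms were not examined. All three points were computed with paired spins, as a singlet. The saddle-point length of C3-H3 is left out, as the method fixes it less well.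

Then the energies. OrbMol v2 imitates ωB97M-V/def2-TZVPD, and a small network trained at that level on similar steps corrected its electronic energies. Zero-point energy is not part of the electronic energies, and a hydrogen moves in this step. Gas-phase electronic energy is meant, measured from the starting form. The step has to cross a 2.1 kcal/mol barrier. The barrier belongs to one starting conformer. The guess for the barrier, 6.0 kcal/mol, was 3.9 kcal/mol too high. The end lies at 0.5 kcal/mol against the start, which counts as level. In one direction, forward or back, the barrier is near the error of the method. The earlier and later steps of the cycle were not calculated.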